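Six bonds change in `CC(=O)N(C)[C@@]1(C)C[C@:2]2(C)[N:3]=[N:4][C@H:8]1[N:5]=[N:7]2>>CC(=O)N(C)[C@@]1(C)C[C:2](C)=[N:3][N:4]=[CH:8]1.[N:5]#[N:7]`: C2-N7 breaks, N5-C8 breaks, C2-N3 rises to a double bond, C8-N4 rises to a double bond, N7-N5 rises to a triple bond, and N4-N3 drops to a single bond. No bond forms between atoms that are unbonded in the reactant, so every change lies among neighbours already joined. The reactant, `CC(=O)N(C)[C@@]1(C)C[C@:2]2(C)[N:3]=[N:4][C@H:8]1[N:5]=[N:7]2`, is a bicycle with C2 and C8 as bridgeheads. Three bridges of two atoms each run between them: N3 and N4, joined by a double bond; N5 and N7, also joined by a double bond; and a methylene carbon on C2 bonded to a quaternary carbon on C8. Any two bridges close a six-membered ring with the bridgeheads, and C2, N3, N4, C8, N5 and N7 make up one such ring. The quaternary carbon bears a methyl group and the nitrogen of an amide, itself substituted with a methyl and an acetyl group. With C2-N7 and N5-C8 lost, the bridge of N5 and N7 is free at both ends and leaves as dinitrogen, `N#N`. The remainder is `CC(=O)N(C)[C@]1(C)[CH:8]=[N:4][N:3]=[C:2](C)C1`, a single six-membered ring of C2, N3, N4, C8, the quaternary carbon and the methylene carbon. In it C2 and C8 are each doubly bonded to nitrogen, N3 on C2 and N4 on C8, and the two nitrogens are linked by a single bond. The hydrogen stays on C8, and the amide group, the methyl groups and the methylene carbon carry none of the six changes. What does it cost to reach the saddle point of this loss of dinitrogen?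

Each number in a solvent rests on single points at the gas-phase geometries, in electronic energy at B3LYP-D3(BJ)/def2-SVP, and is set against the gas phase; the barrier is counted from the minimum at the reactant end of the path; up to 0.5 kcal/mol counts as about the same. The calculation gives a barrier of 10.0 kcal/mol in the gas phase. In the conductor-like model acetonitrile lowers the barrier by 0.3 kcal/mol and toluene lowers it by 0.1 kcal/mol: both count as about the same as in the gas phase. In SMD acetonitrile leaves the barrier unchanged to the tenth of a kcal/mol and toluene leaves it unchanged to the tenth of a kcal/mol: both count as about the same as in the gas phase. The conductor-like model and SMD lie within 0.5 kcal/mol of each other in the barrier, for each solvent. The bridge of N3 and N4 stays in the ring of the product. By charge is meant the IAO charge. The labelled atoms are the bridgehead carbons C2 and C8 and the four nitrogens N3, N4, N5 and N7, and the bonds that change at them are C2-N7 and N5-C8, which break, and C2-N3, C8-N4, N7-N5 and N4-N3, which change in order. At the transition state the labelled atoms bear about as much charge, signs aside, as at the reactant end of the path. Of every 100 steps computed alike whose labelled atoms bear about as much charge, signs aside, at the transition state, acetonitrile in the conductor-like model lowers the barrier in 47, leaves it about the same in 35 and raises it in 18: this step is one of the 35 with about the same barrier; in SMD acetonitrile leaves this step's barrier about the same.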